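Which bonds change when these two molecules meet, and what can I carry from this step to a further one of its class?

Start with the groups at the reacting atoms. On the left stands `C[C:4]#[N+:1][CH2-:8]`: C4 carries a methyl group and is triply bonded to N1, which bears the formal positive charge, and N1 is joined to C8, a methylene end with the formal negative charge. Its partner is `CCC[C:6]#[C:5]C`: C5 carries a methyl group, C6 carries a propyl chain, and C5-C6 is the triple bond between them. On the right stands `CCC[C:6]1=[C:5](C)[C:4](C)=[N:1][CH2:8]1`.

As drawn, from left to right, this step is a 1,3-dipolar cycloaddition of a nitrile ylide to an alkyne.

Two bonds form. C4-C5 is new and joins the methyl-bearing carbon of one molecule to the methyl-bearing carbon of the other. C8-C6 is new and joins the methylene end to the carbon with the propyl chain. As drawn, no bond breaks. C5-C6 is a double bond in the product. The carbon-nitrogen triple bond of the ylide appears as a double bond on the product side. The product is a five-membered ring with one nitrogen, and it carries no formal charge. Its two methyl groups stand on neighbouring ring carbons.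

A reaction energy is the difference between the separate, relaxed molecules of the two sides; one set of geometries, optimised at B3LYP-D3(BJ)/def2-SVP, serves both levels; all energies are electronic energies in the gas phase. This step's reaction energy is -90.6 kcal/mol at B3LYP-D3(BJ)/def2-SVP and -85.4 kcal/mol at B3LYP-D3(BJ)/def2-TZVP; that is a shift of +5.2 kcal/mol. Within the class, over 296 counted steps, the median shift is +5.6 kcal/mol and eight of ten fall between +5.1 kcal/mol and +6.4 kcal/mol; among those counted, this step lies inside that span. For a further step of this class, the estimate of the reaction energy at B3LYP-D3(BJ)/def2-TZVP is the value at B3LYP-D3(BJ)/def2-SVP plus 5.6 kcal/mol, allowing 0.8 kcal/mol (how far that span reaches from its median); that margin is on the change of level alone. Worked on this step, -90.6 kcal/mol plus 5.6 kcal/mol makes -85.0 kcal/mol; the value computed at B3LYP-D3(BJ)/def2-TZVP is -85.4 kcal/mol; the difference, 0.4 kcal/mol, is inside the margin. With the geometries unchanged, a better level, ωB97M-V/def2-TZVP, gives this step a reaction energy of -94.6 kcal/mol.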